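On seeing `C=[CH:5][CH3:7].[H]/N=[CH:4]/[NH:9]C>>C=[CH:5][NH:9]C.[H]/N=[CH:4]/[CH3:7]`, the forecaster thought of a plain swap: the methyl group on C5 and the methylamino group on C4 would trade places. Partner A is `C=[CH:5][CH3:7]`, which bears C5 and C7, and partner B is `[H]/N=[CH:4]/[NH:9]C`, which bears C4 and N9. In partner A, C7 is the methyl carbon on the alkene carbon C5. In partner B, C4 is bonded to the imine nitrogen and to N9, and N9 carries a methyl group. As drawn, C4-C7 forms, N9-C5 forms, C7-C5 breaks and N9-C4 breaks. The reacting atoms form a ring of four atoms at the transition state. Partner A keeps its carbon-carbon double bond and partner B keeps its carbon-nitrogen double bond. In the products, the methylamino group stands on C5 and the methyl carbon C7 stands on C4.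

The forecaster argued that an exchange of two single bonds through a four-membered ring should be orbitally unfavourable. It reasoned that C7 would have to pass between two carbons in an inverted or bridged geometry. It thought that the lack of a metal centre or of low-lying empty orbitals would leave that constraint in place. N9 might attack C5 with its lone pair, but C5 would be an unactivated carbon and the methyl group should be a very poor leaving group. It thought the imine nitrogen could accept some charge as N9-C4 stretched, and it judged this a minor help. The forecaster inferred a figure for the barrier from those obstacles. The forecaster expected the exchange to be close to neutral in energy and highly symmetric. It concluded that the transition state should sit roughly midway. It pictured the forming C4-C7 and the breaking N9-C4 both stretched past normal bond lengths.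

Now to the calculation. Energy is the opening question, then the ring, then the electrons. What follows is electronic energy at ωB97M-V/def2-TZVP on geometries from B3LYP-D3(BJ)/def2-SVP in the gas phase wherever nothing else is named, with each barrier counted from the separated molecules. The bookkeeping of the climb starts from a barrier in electronic energy above the separated molecules at B3LYP-D3(BJ)/def2-SVP in the gas phase that comes to 88.5 kcal/mol. The 98.9 kcal/mol of electronic energy to distort partner A, the 17.5 kcal/mol of electronic energy to distort partner B and the electronic interaction energy of -27.9 kcal/mol between them add up to the barrier of 88.5 kcal/mol in electronic energy above the separated molecules at B3LYP-D3(BJ)/def2-SVP in the gas phase. The figure to plan with is a barrier in electronic energy above the separated molecules at ωB97M-V/def2-TZVP//B3LYP-D3(BJ)/def2-SVP in the gas phase that comes to 92.8 kcal/mol. The blind forecast of 85.0 kcal/mol for the barrier in electronic energy above the separated molecules at ωB97M-V/def2-TZVP//B3LYP-D3(BJ)/def2-SVP in the gas phase came out 7.8 kcal/mol too low.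

Next comes the ring at the saddle point. The optimised structure has a single imaginary frequency of 304i cm-1, and the path runs in one stage. Take the new carbon-carbon bond. The product has C4-C7 at 1.50 Å at the product end of the path, and the saddle point holds C4-C7 at 2.45 Å at the transition state. The forecast of 2.15 Å for C4-C7 came out 0.30 Å too short. Now the carbon-nitrogen bond of partner B. Partner B starts with N9-C4 at 1.36 Å at the reactant end of the path and reaches N9-C4 at 1.48 Å at the transition state. The forecast of 1.95 Å for N9-C4 came out 0.47 Å too long. Two ring bonds remain. Partner A starts with C7-C5 at 1.50 Å at the reactant end of the path and reaches C7-C5 at 2.13 Å at the transition state. The new carbon-nitrogen bond appears with N9-C5 at 1.49 Å and settles with N9-C5 at 1.38 Å at the product end of the path. Next, the motion over the top of the climb. Of the stretching of the four forming and breaking bonds in the imaginary mode, C7-C5 makes up 71%, and of the stretching of the four forming and breaking bonds in the imaginary mode, C4-C7 makes up 27%.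

That leaves the electrons, and a note on terms: the charges are IAO charges and the bond orders are of Wiberg's kind, in the IAO basis, at B3LYP-D3(BJ)/def2-SVP. Now the flow of charge between the partners. Partner B has given up 0.45 e of charge at the transition state, and partner A has taken up 0.45 e of charge at the transition state. The nitrogen N9 carries a charge of -0.31 e on N9 at the reactant end of the path and then a charge of -0.05 e on N9 at the transition state. The methyl carbon C7 carries a charge of -0.40 e on C7 at the reactant end of the path and then a charge of -0.62 e on C7 at the transition state. What about the bonds themselves? The bond order of N9-C5 at the transition state, 0.90, is larger than that of C4-C7, 0.18, and the bond order of C7-C5 at the transition state, 0.42, is smaller than that of N9-C4, 0.89. As progress, N9-C5 stands at 76% of its change in bond order at the transition state, and C7-C5 stands at 60% of its change in bond order. N9-C4 stands at 27% of its change in bond order, and C4-C7 stands at 17% of its change in bond order. The ring shows a synchronicity of 0.66 at the transition state. On average the four forming and breaking bonds stand at 45% of their change in bond order at the transition state. The blind forecast that the transition state would be central holds: this is a central transition state.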